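`O=[C:7]1[O:3][CH2:2][CH:1]=[CH:4][C@@H:6]1Cc1ccccc1>>O=[C:7]=[O:3].c1ccc(C/[CH:6]=[CH:4]/[CH:1]=[CH2:2])cc1`

`O=[C:7]1[O:3][CH2:2][CH:1]=[CH:4][C@@H:6]1c1ncco1>>O=[C:7]=[O:3].c1coc(/[CH:6]=[CH:4]/[CH:1]=[CH2:2])n1`

One class holds both reactions shown: taken from left to right as drawn, either one is a retro-hetero-Diels-Alder loss of carbon dioxide from a 3,6-dihydro-2-pyranone to a diene.

One group is changed: the benzyl member has a benzyl group on C6, the oxazol-2-yl member an oxazol-2-yl ring there. The left-hand side of each reaction holds one molecule, a six-membered ring made of C7, O3, C2, C1, C4 and C6, with a double bond between C1 and C4 and a carbonyl oxygen on C7. The right-hand side holds two molecules: carbon dioxide, built from C7, O3 and that carbonyl oxygen, and an open-chain diene running C6, C4, C1, C2. In both reactions C6-C7 breaks and C2-O3 breaks, and the ring is gone. C6-C4 rises to a double bond, C1-C2 rises to a double bond and O3-C7 rises to a double bond, while C4-C1 drops to a single bond. The changed group sits on C6, an atom whose bonds change, on both sides. On the left, C6 carries it beside C7 and C4; on the right, beside C4, at the end of the diene opposite C2. In the benzyl member a methylene carbon is the atom bonded to C6, with the phenyl ring on that methylene. In the oxazol-2-yl member the ring carbon between nitrogen and oxygen is bonded to C6 directly.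

Reaction energies are ranked with their signs, the more negative being the lower, and not ranked at 1.0 kcal/mol or less apart; what is compared throughout is the electronic reaction energy in the gas phase; either member's reaction energy is a difference between the separate, relaxed molecules of the two sides: right-hand side less left-hand side; the structures of reactants and products were optimised once, at B3LYP-D3(BJ)/def2-SVP, and both levels use them.

At M06-2X/def2-TZVP the reaction energy of the benzyl member is -0.3 kcal/mol and that of the oxazol-2-yl member -6.6 kcal/mol; the difference comes to 6.3 kcal/mol, and the lower value belongs to the oxazol-2-yl member.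

The benzyl member's reaction energy at ωB97M-V/def2-TZVP amounts to -0.1 kcal/mol, the oxazol-2-yl member's to -5.3 kcal/mol, so that the oxazol-2-yl member lies 5.2 kcal/mol lower.

The difference, the oxazol-2-yl member's reaction energy less the benzyl member's, is what a formal exchange would cost or give: the oxazol-2-yl member's reaction forwards together with the benzyl member's backwards.

Between M06-2X/def2-TZVP and ωB97M-V/def2-TZVP the shifts in reaction energy are +0.2 kcal/mol for the benzyl member, +1.3 kcal/mol for the oxazol-2-yl member; the difference was -6.3 kcal/mol and becomes -5.2 kcal/mol: a change of 1.1 kcal/mol.

For 387 pairs from 306 reactions of the class, a pair's difference changes by a median of 0.3 kcal/mol, against 0.3 kcal/mol for a reaction energy alone, both as sizes; in eight pairs out of ten the change is 0.6 kcal/mol or less; a lower member is named at M06-2X/def2-TZVP in 272 pairs; at ωB97M-V/def2-TZVP that member stays lower in 255, gives way in none, and the call is too close in 17; this pair was itself counted.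

If the pair is a new one of this class, estimate the difference at ωB97M-V/def2-TZVP by the one at M06-2X/def2-TZVP; eight times out of ten the two lie within 0.6 kcal/mol; the ranking is kept in 255 of 272 ranked pairs; single reaction energies are shifted no more than differences in this class: 0.3 kcal/mol against 0.3 kcal/mol in the median; the accuracy of either level is not what these counts test.

Carried over unchanged, this pair's difference would be off by 1.1 kcal/mol, outside the 0.6 kcal/mol allowed; the ranking is the same both times: the oxazol-2-yl member lies lower at M06-2X/def2-TZVP and at ωB97M-V/def2-TZVP.

How often such an estimate holds was counted on some computed cases of the class; for further cases it may hold less often.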